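What can be read off before any energy is known? The furan `Cl[c:6]1o[cH:1][cH:2][cH:8]1` is a five-membered ring with its oxygen between C6 and C1. C6 bears a chlorine, C1 bears a hydrogen, and C2 and C8 complete the ring. The aldehyde `Clc1ccccc1[CH:7]=[O:3]` has its carbon C7 doubly bonded to O3. C7 also carries a hydrogen and a benzene ring, and that ring holds a chlorine on the carbon next to the point of attachment.

Which bonds have to change? C7 must bond to one ring carbon beside the furan oxygen, and O3 must bond to the other. The meta paths form C1-C7 and C6-O3, drawn here for the endo case: `Cl[c:6]1o[cH:1][cH:2][cH:8]1.Clc1ccccc1[CH:7]=[O:3]>>Clc1ccccc1[C@@H:7]1[C@H:1]2O[C@:6](Cl)([CH:8]=[CH:2]2)[O:3]1`. The ortho paths form C6-C7 and C1-O3, again drawn for the endo case: `Cl[c:6]1o[cH:1][cH:2][cH:8]1.Clc1ccccc1[CH:7]=[O:3]>>Clc1ccccc1[C@H:7]1[C@:6]2(Cl)O[C@@H:1]([CH:2]=[CH:8]2)[O:3]1`. Each pairing goes by two names, endo and exo, and the same two bonds form under either name. On all four paths the reacting atoms form a ring of six atoms at the transition state. In each product C2-C8 rises to a double bond and C7-O3 drops to a single bond.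

What would one expect from the structures alone? The forecaster reasoned that the chlorine on C6 would decide the regiochemistry. It reasoned that the carbon-carbon bond would form ahead of the carbon-oxygen bond, leaving positive character on the furan carbon that receives the oxygen. On the meta paths that carbon would be C6, where the ring oxygen and the chlorine could both support it. On the ortho paths the carbon-carbon bond would have to form at the chlorine-bearing C6, and the positive character would land on C1, which the forecaster mistakenly took to have no such support, though C1 is also bonded to the ring oxygen and lacks only the chlorine. The forecaster expected that the ortho pair would lie clearly above the meta pair. It thought that the aryl ring with its second chlorine would sit best away from the diene, so exo should come slightly below endo within each pair. The forecaster expected that the endo ortho path would have the highest barrier of the four.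

Energies are given in electronic energy at ωB97M-V/def2-TZVP//B3LYP-D3(BJ)/def2-SVP in the gas phase and a barrier is counted from the separated molecules, unless something else is named. For the four barriers, the blind forecast that the barriers would rise in the order the exo meta path, the endo meta path, the exo ortho path and the endo ortho path holds as far as the calculation tells them apart: in rising order of the barrier in electronic energy above the separated molecules at ωB97M-V/def2-TZVP//B3LYP-D3(BJ)/def2-SVP in the gas phase: the endo meta path, 21.3 kcal/mol, and the exo meta path, 21.5 kcal/mol, about the same; the exo ortho path, 23.4 kcal/mol, and the endo ortho path, 23.6 kcal/mol, about the same.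

What has to be known next is how far the new bonds have come at each saddle point. Bond orders are Wiberg bond orders in the IAO basis, at B3LYP-D3(BJ)/def2-SVP. Where on the path do these saddle points stand? The transition state is central in all four paths.

Take the endo meta path, which shows lengths of 1.87 Å for C1-C7 and 1.98 Å for C6-O3 at the transition state of the endo meta path. C1-C7 stands at 63% of its change in bond order, and C6-O3 stands at 40% of its change in bond order. Put side by side, at the transition state of the endo meta path, C1-C7 is further along than C6-O3.

The endo ortho path pairs the atoms the other way and shows lengths of 1.97 Å for C6-C7 and 1.89 Å for C1-O3 at the transition state of the endo ortho path. C6-C7 stands at 57% of its change in bond order, and C1-O3 stands at 49% of its change in bond order.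

The exo ortho path has the same two bonds, with lengths of 2.01 Å for C6-C7 and 1.85 Å for C1-O3 at the transition state of the exo ortho path. C6-C7 stands at 56% of its change in bond order, and C1-O3 stands at 51% of its change in bond order. Side by side, at the transition state of the exo ortho path, C6-C7 and C1-O3 are about equally far along.

The exo meta path remains, with lengths of 1.88 Å for C1-C7 and 1.98 Å for C6-O3 at the transition state of the exo meta path. C1-C7 stands at 63% of its change in bond order, and C6-O3 stands at 41% of its change in bond order.

How far apart do the two meta paths lie? The barrier in electronic energy above the separated molecules at ωB97M-V/def2-TZVP//B3LYP-D3(BJ)/def2-SVP in the gas phase of the exo meta path and that of the endo meta path lie 0.2 kcal/mol apart, which counts as about the same. The endo meta path and the exo meta path lie too close to name a winner. And the endo pair, meta against ortho? The barrier in electronic energy above the separated molecules at ωB97M-V/def2-TZVP//B3LYP-D3(BJ)/def2-SVP in the gas phase of the endo ortho path lies 2.3 kcal/mol above that of the endo meta path. And the exo ortho path against the endo meta path? The barrier in electronic energy above the separated molecules at ωB97M-V/def2-TZVP//B3LYP-D3(BJ)/def2-SVP in the gas phase of the endo meta path lies 2.1 kcal/mol below that of the exo ortho path.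

A second level of theory is available from the geometry work, and a sceptic asks to see it. The endo meta path has a 20.7 kcal/mol barrier in electronic energy above the separated molecules at B3LYP-D3(BJ)/def2-SVP in the gas phase on the endo meta path. The endo ortho path comes to a 22.6 kcal/mol barrier in electronic energy above the separated molecules at B3LYP-D3(BJ)/def2-SVP in the gas phase on the endo ortho path. The exo ortho path has a 22.3 kcal/mol barrier in electronic energy above the separated molecules at B3LYP-D3(BJ)/def2-SVP in the gas phase on the exo ortho path. The exo meta path comes to a 20.9 kcal/mol barrier in electronic energy above the separated molecules at B3LYP-D3(BJ)/def2-SVP in the gas phase on the exo meta path.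

What about the two sides of each reaction? In rising order of the reaction energy in electronic energy between the separate, relaxed molecules of the two sides at ωB97M-V/def2-TZVP//B3LYP-D3(BJ)/def2-SVP in the gas phase: the exo meta path, -1.5 kcal/mol, and the endo meta path, -1.1 kcal/mol, about the same; the exo ortho path, 0.1 kcal/mol, and the endo ortho path, 1.0 kcal/mol, about the same.

Does the reaction energy go along with the barrier among these four paths?

Among the four paths, in every pair that differs in both, the lower barrier in electronic energy above the separated molecules at ωB97M-V/def2-TZVP//B3LYP-D3(BJ)/def2-SVP in the gas phase goes with the lower reaction energy between the separate, relaxed molecules of the two sides.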